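`N#C[C:2]#[N+:9][O-:4].O=C1CC[CH:5]=[C:6]1Br`

Two bonds have to be made in this step, C2-C6 and O4-C5, and none is marked as broken. The labelled equation is `N#C[C:2]#[N+:9][O-:4].O=C1CC[CH:5]=[C:6]1Br>>N#C[C:2]1=[N:9][O:4][C@@H:5]2CCC(=O)[C@:6]12Br`. In `N#C[C:2]#[N+:9][O-:4]` the carbon C2 carries a cyano group and is drawn with a triple bond to N9, which bears a formal positive charge next to the negatively charged O4. In `O=C1CC[CH:5]=[C:6]1Br` the carbon C6 carries the bromine atom and stands beside the ketone carbon of a five-membered ring, while C5 is the other end of the ring's double bond. As drawn, C2-N9 drops to a double bond. C6-C5 drops to a single bond. The product `N#CC1=NO[C@@H]2CCC(=O)[C@]12Br` holds a new five-membered ring joined to the carbocycle along the two former alkene carbons, with the bromine at one ring junction.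

At the saddle point the reacting atoms form a ring of five atoms. The saddle point and the minima on both sides were optimised at B3LYP-D3(BJ)/def2-SVP; each further level enters as a single point on those structures. What remains open is how high the barrier stands, how the reaction energy comes out, and how either number depends on the level that is named with it.

A convention is needed at this point: energies are given in electronic energy at B3LYP-D3(BJ)/def2-SVP in the gas phase, unless something else is named, and a barrier is counted from the separated molecules. At the level of the geometries the cycloaddition shows a barrier in electronic energy above the separated molecules at B3LYP-D3(BJ)/def2-SVP in the gas phase that comes to 11.5 kcal/mol. Beside it stands a -35.6 kcal/mol reaction energy in electronic energy between the separate, relaxed molecules of the two sides at B3LYP-D3(BJ)/def2-SVP in the gas phase.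

What does the parent level give once its name lacks the dispersion label? The single points yield a barrier in electronic energy above the separated molecules at B3LYP/def2-SVP//B3LYP-D3(BJ)/def2-SVP in the gas phase that comes to 20.4 kcal/mol. As for the shift, set against B3LYP-D3(BJ)/def2-SVP, B3LYP/def2-SVP//B3LYP-D3(BJ)/def2-SVP raises the barrier, counted from the separated molecules, by 8.9 kcal/mol, both in electronic energy in the gas phase. The accompanying value is a -27.5 kcal/mol reaction energy in electronic energy between the separate, relaxed molecules of the two sides at B3LYP/def2-SVP//B3LYP-D3(BJ)/def2-SVP in the gas phase.

Next in order of names comes the other basis set. Here the calculation finds a barrier in electronic energy above the separated molecules at B3LYP-D3(BJ)/6-31G(d)//B3LYP-D3(BJ)/def2-SVP in the gas phase that comes to 9.9 kcal/mol. For this change, set against B3LYP-D3(BJ)/def2-SVP, B3LYP-D3(BJ)/6-31G(d)//B3LYP-D3(BJ)/def2-SVP lowers the barrier, counted from the separated molecules, by 1.6 kcal/mol, both in electronic energy in the gas phase.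

Two further levels remain. One of them has a barrier in electronic energy above the separated molecules at PBE0-D3(BJ)/def2-SVP//B3LYP-D3(BJ)/def2-SVP in the gas phase that comes to 12.0 kcal/mol, and set against B3LYP-D3(BJ)/def2-SVP, PBE0-D3(BJ)/def2-SVP//B3LYP-D3(BJ)/def2-SVP moves the barrier, counted from the separated molecules, by 0.5 kcal/mol, which counts as about the same, both in electronic energy in the gas phase. The remaining level returns a barrier in electronic energy above the separated molecules at M06-2X/def2-TZVP//B3LYP-D3(BJ)/def2-SVP in the gas phase that comes to 19.1 kcal/mol. Its product side is described by a -39.8 kcal/mol reaction energy in electronic energy between the separate, relaxed molecules of the two sides at M06-2X/def2-TZVP//B3LYP-D3(BJ)/def2-SVP in the gas phase. In the comparison with the level of the geometries, set against B3LYP-D3(BJ)/def2-SVP, M06-2X/def2-TZVP//B3LYP-D3(BJ)/def2-SVP raises the barrier, counted from the separated molecules, by 7.5 kcal/mol, both in electronic energy in the gas phase. Outside that comparison, ωB97M-V/def2-TZVP, which benchmarks usually find more accurate, gives this step a barrier of 15.0 kcal/mol and a reaction energy of -44.9 kcal/mol on the same geometries.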